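`COC[C:5](=[CH2:2])[CH2:6][O:8][C:9](C(F)(F)F)=[NH:4]`

We start at the left of the board with the groups. C5 carries a methoxymethyl group and stands between two methylene ends, C2 and C6. C2 is doubly bonded to C5, and C6 is singly bonded to it. C6 carries O8, O8 is joined to C9, and C9 bears the trifluoromethyl group and a double bond to N4, which holds one hydrogen. Written out, the step we want to think through is `COC[C:5](=[CH2:2])[CH2:6][O:8][C:9](C(F)(F)F)=[NH:4]>>COC[C:5]([CH2:2][NH:4][C:9](C(F)(F)F)=[O:8])=[CH2:6]`. As drawn, from left to right, this step is a [3,3]-sigmatropic rearrangement of an allylic imidate to an amide (the Overman type). Reading the two sides against each other, N4-C2 forms and O8-C6 breaks. C9-O8 rises to a double bond and C6-C5 rises to a double bond, while N4-C9 drops to a single bond and C5-C2 drops to a single bond.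

Now, what would one expect from the structures alone? The forecaster reasoned that two unsubstituted methylene ends should give a fairly symmetric arrangement, and that the reaction should pass through one transition state in a single stage. The forecaster argued that oxygen should be the better leaving atom, so O8-C6 should change before N4-C2. It expected the transition state to sit near the middle of the path. For the height of the barrier the forecaster guessed a figure from the range it thought typical of related thermal rearrangements.

Let us turn to the calculation. For the energies that come, energies are given in electronic energy at B3LYP-D3(BJ)/def2-SVP in the gas phase and a barrier is counted from the minimum at the reactant end of the path, unless something else is named. For the bonds we follow, bond orders are Wiberg bond orders in the IAO basis. In the calculation, the reacting atoms at the transition state form a ring of six atoms, and that ring is a chair.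

We keep our eyes on N4-C2 and O8-C6 and stop at one point on the way up: at 23% of the stretch of the path in which the bonds change, the electronic energy at B3LYP-D3(BJ)/def2-SVP in the gas phase is 27.6 kcal/mol above the minimum at the reactant end of the path, with N4-C2 at 2.41 Å (bond order 0.13), O8-C6 at 1.79 Å (0.60). Where does the transition state lie? The transition state lies at 42% of the stretch of the path in which the bonds change. How high does it stand? The calculation gives a barrier of 36.8 kcal/mol in electronic energy above the minimum at the reactant end of the path at ωB97M-V/def2-TZVP//B3LYP-D3(BJ)/def2-SVP in the gas phase. Beside it we write a barrier of 31.8 kcal/mol in electronic energy above the minimum at the reactant end of the path at B3LYP-D3(BJ)/def2-SVP in the gas phase. The blind forecast of 30.0 kcal/mol for the barrier in electronic energy above the minimum at the reactant end of the path at B3LYP-D3(BJ)/def2-SVP in the gas phase proved 1.8 kcal/mol too low, which counts as a hit.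

Do the two bonds change together or one after the other? The blind forecast that O8-C6 would change before N4-C2 along the path holds: along the path N4-C2 lags behind O8-C6. We put a mark on the board for each bond: O8-C6 has made half of its change by 35% of the stretch of the path in which the bonds change, and N4-C2 has made half of its change by 57% of that stretch. Over the stretch as a whole, the blind forecast that the path would run in one stage holds: along the path the bonds change in one stage. What of the balance of the bonds at the saddle point? The blind forecast that the transition state would be central holds: at the transition state the two forming and breaking bonds stand, on average, at 46% of their change in bond order; under 40% counts as early and over 60% as late, so it is central; the per cent of the stretch measures something else, the place on the way.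

On the other side of the saddle point we return to N4-C2 and O8-C6: at 50% of the stretch of the path in which the bonds change, the electronic energy at B3LYP-D3(BJ)/def2-SVP in the gas phase is 31.0 kcal/mol above the minimum at the reactant end of the path, with N4-C2 at 2.13 Å (bond order 0.40), O8-C6 at 2.10 Å (0.26). From the point at 50% of that stretch the energy has 51.5 kcal/mol yet to fall to the minimum at the product end of the path. The step carries a reaction energy that comes to -20.5 kcal/mol in electronic energy between the minima at the two ends of the path at B3LYP-D3(BJ)/def2-SVP in the gas phase.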